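A: The reaction as drawn is `CO[C:7]1=[N:8][C@@H:5](c2ccc(C#N)cc2)[CH2:9]1>>CO[C:7](/[N:8]=[CH:5]\c1ccc(C#N)cc1)=[CH2:9]`. On the left stands a four-membered ring, an azetine, made of C7, N8, C5 and C9.

B: What sits on those atoms?

A: C7 carries a methoxy group and is double-bonded to N8. C5 carries one hydrogen and a phenyl ring with a cyano group at the para position, and it is a stereocentre. C9 is a methylene carbon, bonded to C7 and to C5.

B: And on the right?

A: An open azadiene. The aryl ring is the only ring left. C9 is now a methylene end, double-bonded to C7. C7 keeps the methoxy group and has a single bond to N8, and N8 is double-bonded to C5. C5 keeps its hydrogen and the aryl ring, and it is a stereocentre no longer.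

B: Which bonds does that change?

A: On the right C9 and C5 have no bond between them, so C9-C5 breaks. No bond forms between atoms that were apart on the left. The chain runs C9, C7, N8, C5, and along it the double bonds alternate on into the aryl ring.

B: Do any hydrogens change their atom?

A: None do. C9 has two hydrogens on both sides, and C5 has one on both sides.

B: And the substituents?

A: The methoxy oxygen stays on C7, and the aryl ring stays on C5. The cyano group stands on the para carbon of that ring, and none of its bonds is among those that change.

B: How high does the calculation put this ring opening?

A: Energies are electronic, at B3LYP-D3(BJ)/def2-SVP; the barrier is counted from the minimum at the reactant end of the path; each number in a solvent rests on single points at the gas-phase geometries and is set against the gas phase; 0.5 kcal/mol or less counts as about the same. The calculation gives the opening of the ring a barrier of 36.5 kcal/mol in the gas phase.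

B: With the conductor-like model, acetonitrile leaves the barrier unchanged to the tenth of a kcal/mol; toluene leaves it unchanged to the tenth of a kcal/mol: both count as about the same as in the gas phase.

A: With SMD, acetonitrile raises the barrier by 1.0 kcal/mol; toluene raises it by 1.1 kcal/mol.

B: Between the conductor-like model and SMD the barrier differs most for toluene: by 1.1 kcal/mol, SMD's being the higher.

A: By charge is meant the IAO charge.

B: As drawn, the labelled atoms are C7, the ring carbon with the methoxy group; N8, the ring nitrogen; C5, the ring carbon with the aryl group; and C9, the ring methylene carbon: C9-C5 breaks, C9-C7 rises to a double bond, N8-C5 rises to a double bond and C7-N8 drops to a single bond.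

A: At the transition state the labelled atoms bear about as much charge, signs aside, as at the reactant end of the path.

B: Of every 100 steps computed alike whose labelled atoms bear about as much charge, signs aside, at the transition state, acetonitrile in the conductor-like model lowers the barrier in 48, leaves it about the same in 35 and raises it in 17: this step is one of the 35 with about the same barrier; in SMD acetonitrile raises this step's barrier.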